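Drawn with its labels, the step is `CC[C:8]#[N+:1][S-:7].CN(C)C(=O)[C:2]#[N:3]>>CC[c:8]1[n:1][s:7][c:2](C(=O)N(C)C)[n:3]1`. On the nitrile sulfide an ethyl group sits on C8, which is triple-bonded to N1, and N1 carries S7; N1 bears a formal positive charge and S7 a formal negative charge. On the other partner a dimethylamide group sits on C2, the carbon of the cyano group, and N3 is the nitrogen at its end. Two bonds form, C8-N3 and S7-C2. The product `CCc1nsc(C(=O)N(C)C)n1` holds a five-membered ring, with the ethyl group and the dimethylamide group on its two carbons.

As drawn, from left to right, this step is a 1,3-dipolar cycloaddition of a nitrile sulfide to a cyano group.

How high is the barrier of this saddle point? Does that height depend on the kind of energy, and on the point from which the count starts?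

Take the plain height to begin with. Here the level is ωB97M-V/def2-TZVP//B3LYP-D3(BJ)/def2-SVP in the gas phase, energies are told in electronic energy and a barrier is measured from the separated molecules, save where something else is named. For this saddle point the calculation gives a barrier of 3.4 kcal/mol at ωB97M-V/def2-TZVP//B3LYP-D3(BJ)/def2-SVP in the gas phase, in electronic energy, above the separated molecules.

What happens once the zero-point term enters? The step then has a barrier of 4.3 kcal/mol at ωB97M-V/def2-TZVP//B3LYP-D3(BJ)/def2-SVP in the gas phase, in electronic energy with zero-point energy, above the separated molecules. And in enthalpy? The count comes to a barrier of 3.9 kcal/mol at ωB97M-V/def2-TZVP//B3LYP-D3(BJ)/def2-SVP in the gas phase, in enthalpy, above the separated molecules.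

Next comes the free energy. The free energy of activation is the free energy of the saddle point minus the free energy of the starting state. The harmonic treatment yields a barrier of 16.7 kcal/mol at ωB97M-V/def2-TZVP//B3LYP-D3(BJ)/def2-SVP in the gas phase, in free energy (harmonic, 1 atm), above the separated molecules.

Does the handling of the low modes change this figure? The alternative treatment yields a barrier of 17.7 kcal/mol at ωB97M-V/def2-TZVP//B3LYP-D3(BJ)/def2-SVP in the gas phase, in free energy (low modes after Grimme, 1 atm), above the separated molecules.

Which standard state is taken? With the other one, the harmonic count stands at a barrier of 14.8 kcal/mol at ωB97M-V/def2-TZVP//B3LYP-D3(BJ)/def2-SVP in the gas phase, in free energy (harmonic, 1 M), above the separated molecules. The low-mode count under that standard state stands at a barrier of 15.8 kcal/mol at ωB97M-V/def2-TZVP//B3LYP-D3(BJ)/def2-SVP in the gas phase, in free energy (low modes after Grimme, 1 M), above the separated molecules.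

So far every count has begun at the separated molecules. The two partners also form a complex, and that complex is a second zero. Counted from there, the step has a barrier of 13.2 kcal/mol at ωB97M-V/def2-TZVP//B3LYP-D3(BJ)/def2-SVP in the gas phase, in electronic energy, above the complex of the two partners. The free energy from this zero comes out as a barrier of 15.8 kcal/mol at ωB97M-V/def2-TZVP//B3LYP-D3(BJ)/def2-SVP in the gas phase, in free energy (harmonic, 1 atm), above the complex of the two partners.

How far apart do the two zeros lie? Counted from the complex of the two partners the barrier in electronic energy at B3LYP-D3(BJ)/def2-SVP in the gas phase is 11.6 kcal/mol higher than counted from the separated molecules. The depth of the complex is no sharp number here: in a double-zeta basis close partners borrow each other's basis functions, and that lowers both the complex and the transition state by a few kcal/mol against the separated molecules.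

Where does the step lead? The step has a reaction energy of -49.6 kcal/mol at ωB97M-V/def2-TZVP//B3LYP-D3(BJ)/def2-SVP in the gas phase, in electronic energy, between the minima at the two ends of the path. It also has a reaction energy of -44.4 kcal/mol at B3LYP-D3(BJ)/def2-SVP in the gas phase, in electronic energy, between the minima at the two ends of the path.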